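Take the step as drawn, `N/[C:9](=[CH:7]\O)[CH2:2][C:4](=O)O>>N[C:9]1([C:4](=O)O)[CH:7](O)[CH2:2]1`, and look at what sits on the reacting atoms. C9 carries an amino group and C7 a hydroxyl group, and these two carbons share the double bond. C2, next to C9, is a methylene carbon, and C4 is the carbon of the carboxylic acid group, attached to C2. The class of this step gathers steps that start from one molecule, drawn from a public data set and recomputed at one level, in each of which, as here, two carbon-carbon bonds form, a carbon-carbon bond breaks and a carbon-carbon double bond becomes a single bond. Of a structure only the changing bonds, and which of them have an atom in common, decide on membership; 10 non-hydrogen atoms is the largest member's size. What do you have in the reactant? You have an open chain of four carbons, running C7, C9, C2, C4, with no ring in it, and C7 bears one hydrogen. Which bonds change? C2-C7 forms, a new bond between the methylene carbon and the carbon with the hydroxyl group. C2-C4 breaks, and the carboxylic acid group loses its attachment to the methylene carbon. C4-C9 forms, and that group is now attached to the carbon with the amino group. C9-C7 drops to a single bond. What do you get? You get a three-membered carbon ring of C2, C7 and C9, and C9 now bears both the amino group and the carboxylic acid group. B3LYP-D3(BJ)/def2-SVP, gas phase, for energies, geometries and harmonic frequencies alike; in this class one molecule passes through the saddle point, and both barriers count from the minimum at the reactant end of the path. Zero-point energy is what a molecule's vibrations keep at absolute zero; a barrier takes in its change from starting point to saddle point. This step's barrier: 83.2 kcal/mol in electronic energy, 80.3 kcal/mol with zero-point energy; the correction is -2.9 kcal/mol. 257 steps of the class are counted: their median correction is -2.0 kcal/mol, and four of five run from -3.1 kcal/mol to -1.3 kcal/mol; this step's correction lies inside that range. With 2.0 kcal/mol taken off, the electronic barrier met the barrier with zero-point energy within 1.1 kcal/mol in at least four of five counted steps; the same serves for a further step of the class. What the median correction gives here, 81.2 kcal/mol, misses the computed 80.3 kcal/mol by 0.9 kcal/mol: inside the margin.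

How often such an estimate holds was counted on some computed cases of the class; for further cases it may hold less often.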